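In `[N-:3]=[N+:2]=[O:6].CC(C)(C)C[C:5]#[CH:9]>>CC(C)(C)C[c:5]1[o:6][n:2][n:3][cH:9]1`, C5 carries a methylene group bearing a tert-butyl group, and C9 carries only a hydrogen. In the other molecule N2 stands between O6 and N3, with a positive formal charge on N2 and a negative one on N3. The step drawn here, read from left to right, is a 1,3-dipolar cycloaddition of nitrous oxide to an alkyne. Two new bonds form, O6-C5 and N3-C9, and the ring of the product holds five atoms.

The forecaster reasoned that nitrous oxide would be a reluctant dipole. Bending the stable linear molecule should cost a lot of distortion energy, and its frontier orbitals should match poorly with an alkyne carrying only an alkyl group. The forecaster thought that the alkyl group would help only a little. Trading two pi bonds for two sigma bonds should release energy, but the forecaster reasoned that the stable dipole would give back less than an azide or a nitrone. It thought that the weak oxygen-nitrogen linkage of the ring would limit the release too.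

What remains is the height of the saddle point. Unless something else is named, barriers are counted from the separated molecules and given in electronic energy, in the gas phase, at ωB97M-V/def2-TZVP//B3LYP-D3(BJ)/def2-SVP. The calculation finds a barrier of 28.2 kcal/mol at ωB97M-V/def2-TZVP//B3LYP-D3(BJ)/def2-SVP in the gas phase, in electronic energy, above the separated molecules. The blind forecast of 29.0 kcal/mol for the barrier in electronic energy above the separated molecules at ωB97M-V/def2-TZVP//B3LYP-D3(BJ)/def2-SVP in the gas phase proved 0.8 kcal/mol too high, which counts as a hit.

The same saddle point carries other numbers once the kind of energy changes. Zero-point energy brings a barrier of 28.8 kcal/mol at ωB97M-V/def2-TZVP//B3LYP-D3(BJ)/def2-SVP in the gas phase, in electronic energy with zero-point energy, above the separated molecules. Enthalpy then yields a barrier of 28.2 kcal/mol at ωB97M-V/def2-TZVP//B3LYP-D3(BJ)/def2-SVP in the gas phase, in enthalpy, above the separated molecules. The free energy of activation is the difference in Gibbs free energy between the saddle point and the starting molecules, the quantity that enters the rate constant of a step. Its first value is a barrier of 39.0 kcal/mol at ωB97M-V/def2-TZVP//B3LYP-D3(BJ)/def2-SVP in the gas phase, in free energy (harmonic, 1 atm), above the separated molecules. Grimme's treatment of the low modes gives a barrier of 39.6 kcal/mol at ωB97M-V/def2-TZVP//B3LYP-D3(BJ)/def2-SVP in the gas phase, in free energy (low modes after Grimme, 1 atm), above the separated molecules. A change of standard state gives a barrier of 37.1 kcal/mol at ωB97M-V/def2-TZVP//B3LYP-D3(BJ)/def2-SVP in the gas phase, in free energy (harmonic, 1 M), above the separated molecules. The last combination gives a barrier of 37.7 kcal/mol at ωB97M-V/def2-TZVP//B3LYP-D3(BJ)/def2-SVP in the gas phase, in free energy (low modes after Grimme, 1 M), above the separated molecules.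

The level of theory can be varied next. Keeping the structures of the saddle point and of the minima on both sides as B3LYP-D3(BJ)/def2-SVP gave them, the barrier in electronic energy above the separated molecules in the gas phase is 22.7 kcal/mol at B3LYP-D3(BJ)/def2-SVP, 26.3 kcal/mol at M06-2X/6-31G(d), 25.4 kcal/mol at PBE0-D3(BJ)/def2-TZVP, 28.1 kcal/mol at ωB97X-D/6-311+G(d,p) and 28.2 kcal/mol at ωB97M-V/def2-TZVP. For the first of the other levels, from B3LYP-D3(BJ)/def2-SVP to M06-2X/6-31G(d)//B3LYP-D3(BJ)/def2-SVP the barrier, counted from the separated molecules, rises by 3.6 kcal/mol; both barriers are in electronic energy in the gas phase. Likewise, from B3LYP-D3(BJ)/def2-SVP to PBE0-D3(BJ)/def2-TZVP//B3LYP-D3(BJ)/def2-SVP the barrier, counted from the separated molecules, rises by 2.7 kcal/mol; both barriers are in electronic energy in the gas phase. Finally, from B3LYP-D3(BJ)/def2-SVP to ωB97X-D/6-311+G(d,p)//B3LYP-D3(BJ)/def2-SVP the barrier, counted from the separated molecules, rises by 5.4 kcal/mol; both barriers are in electronic energy in the gas phase.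

Solvent comes last. Going from the gas phase to a conductor-like polarizable continuum model of acetonitrile at B3LYP-D3(BJ)/def2-SVP, in electronic energy, raises the barrier, counted from the separated molecules, by 1.5 kcal/mol, and going from the gas phase to the SMD (solvation model based on density) continuum model of acetonitrile at B3LYP-D3(BJ)/def2-SVP, in electronic energy, moves the barrier, counted from the separated molecules, by 0.3 kcal/mol: the two values count as about the same. Going from the gas phase to a conductor-like polarizable continuum model of toluene at B3LYP-D3(BJ)/def2-SVP, in electronic energy, moves the barrier, counted from the separated molecules, by 0.9 kcal/mol: the two values count as about the same, and going from the gas phase to the SMD (solvation model based on density) continuum model of toluene at B3LYP-D3(BJ)/def2-SVP, in electronic energy, moves the barrier, counted from the separated molecules, by 0.1 kcal/mol: the two values count as about the same.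

The step ends in the closed ring. The step has a reaction energy of -41.6 kcal/mol at ωB97M-V/def2-TZVP//B3LYP-D3(BJ)/def2-SVP in the gas phase, in electronic energy, between the minima at the two ends of the path. The calculation also has a reaction energy of -39.9 kcal/mol at B3LYP-D3(BJ)/def2-SVP in the gas phase, in electronic energy, between the minima at the two ends of the path. The two sides show a reaction energy of -46.2 kcal/mol at ωB97M-V/def2-TZVP//B3LYP-D3(BJ)/def2-SVP in the gas phase, in electronic energy, between the separate, relaxed molecules of the two sides. The blind forecast of -27.0 kcal/mol for the reaction energy in electronic energy between the separate, relaxed molecules of the two sides at ωB97M-V/def2-TZVP//B3LYP-D3(BJ)/def2-SVP in the gas phase proved 19.2 kcal/mol too high.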